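What happens to the barrier of this step, `CC(C)C/[C:5]([CH2:7]C(C)C)=[O+:8]/[O-:9]>>CC(C)C/[C:5](=[CH:7]\C(C)C)[O:8][OH:9]`, between two kinds of calculation, and what do I allow for on a next step of the same class?

Start with the bonds: H7-O9 has to be made and H7-C7 has to be broken. As drawn, from left to right, this step is a 1,4-shift of a hydrogen from the syn alkyl group of a carbonyl oxide to its end oxygen. The reactant, `CC(C)C[C:5]([CH2:7]C(C)C)=[O+:8][O-:9]`, is that carbonyl oxide. C5 is double-bonded to O8, O8 carries the formal positive charge, and O9, bonded to O8, carries the formal negative charge. C5 also bears two isobutyl groups. The methylene carbon of one of them is C7, which holds H7, a second hydrogen and an isopropyl group.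

In the product, `CC(C)/[CH:7]=[C:5](\CC(C)C)[O:8][OH:9]`, C7-C5 rises to a double bond and C5-O8 drops to a single bond. O9 now bears the former H7, which gives a neutral hydroperoxide group on C5, and C7 now bears one hydrogen and the isopropyl group. The isobutyl group on C5 and the isopropyl group on C7 are drawn on the same side of the new double bond.

Barriers from the reactant at its lowest located minimum, in electronic energy, in the gas phase, on geometries optimised at B3LYP-D3(BJ)/def2-SVP. -0.1 kcal/mol: by so much this step's barrier moves from B3LYP-D3(BJ)/def2-SVP, 16.7 kcal/mol, to ωB97M-V/def2-TZVP, 16.6 kcal/mol. For that change the class's median is +0.1 kcal/mol over 52 steps computed alike; eight of ten lie between -0.9 kcal/mol and +0.8 kcal/mol; this step lies inside that span. In the median the class hardly moves, by +0.1 kcal/mol: what matters is the allowance; for a next step computed alike expect the barrier at ωB97M-V/def2-TZVP within 1.0 kcal/mol of its barrier at B3LYP-D3(BJ)/def2-SVP plus the class's median: in the class itself that held for eight of ten or more of the steps. 0.1 kcal/mol is this step's miss with nothing added, 0.2 kcal/mol its miss with the median added (16.7 kcal/mol gives 16.8 kcal/mol, against 16.6 kcal/mol at ωB97M-V/def2-TZVP); the second is within the allowance; for this one step adding the median widens the miss. The 52 steps counted include this step.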